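Which bonds have to be made and which broken, and between which labelled atoms, in this reaction: `[F:2][C:5][F:6].CC(C)(c1ccc(F)cc1)[C:9]#[CH:1]>>CC(C)(c1ccc(F)cc1)[C:9]1=[CH:1][C@:5]1([F:2])[F:6]`?

As drawn, from left to right, this step is an addition of a singlet carbene to an alkyne (a cyclopropene forms).

Two bonds have to be made, C5-C1 and C5-C9, and none has to be broken. Both new bonds share one atom, C5, the carbon of the carbene `[F:2][C:5][F:6]`, where F2 and F6 are its only partners. The other molecule, `CC(C)(c1ccc(F)cc1)[C:9]#[CH:1]`, offers the two ends of its triple bond. C1 is the terminal carbon and bears a hydrogen atom. C9 is the inner alkyne carbon, and its substituent is a carbon bearing two methyl groups and a benzene ring; that ring has a fluorine atom para to its point of attachment. The product `CC(C)(c1ccc(F)cc1)[C:9]1=[CH:1][C@:5]1([F:2])[F:6]` is a cyclopropene, whose three-membered ring consists of C1, C9 and C5. C1-C9 is a triple bond in the alkyne and a double bond in this ring. C5 is the saturated ring carbon, now with four bonds: to F2, F6, C1 and C9. The benzene ring stands one carbon away from the three-membered ring, on the side of C9.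

The barriers told here are electronic energies, all at B3LYP-D3(BJ)/def2-SVP; barriers are heights above the separated molecules; the structures are the gas-phase ones throughout, and a solvent model is laid on them in single-point calculations. In the gas phase this step's barrier is 5.7 kcal/mol; in a conductor-like polarizable continuum model of toluene it is 6.4 kcal/mol; the shift with the change of medium is +0.7 kcal/mol. With 101 steps of this class counted, the shift of the barrier has +0.7 kcal/mol as its median and +0.5 kcal/mol to +1.0 kcal/mol as the span of eight in ten; this step belongs to those counted and lies within that span. Where a further step of this class comes in, its barrier in the gas phase plus 0.7 kcal/mol stands for the one in the conductor-like model of toluene, the margin being 0.3 kcal/mol, the span's greatest distance from the median; that margin is on the change of medium alone. For the step at hand, 5.7 kcal/mol plus 0.7 kcal/mol gives 6.4 kcal/mol, the very value computed in the conductor-like model of toluene, to the tenth; the barrier in the gas phase, left as it is, lies 0.7 kcal/mol from the value computed in the conductor-like model of toluene.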